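What happens in `N#[C:7]/[C:1](N)=[C:2](/N)[CH:6]=O>>N[C:1]#[C:2]N.N#[C:7][CH:6]=O`, and how far does the barrier of this step move between two kinds of calculation?

Start with the bonds that have to be made and broken: C6-C7 forms, C2-C6 breaks and C1-C7 breaks, so one bond is made and two are lost. Between the two remaining reacting atoms, C2-C1 rises to a triple bond.

What is called its class here: steps of two public data sets, computed anew, whose bonds form, break and change in order between the same elements and in the same pattern as this one's.

Now look at the reactant, `N#[C:7]/[C:1](N)=[C:2](/N)[CH:6]=O`. It is an open-chain molecule built on a carbon-carbon double bond between C1 and C2, and no ring stands in it as drawn. Each of these two carbons carries one amino group. C1 also carries the cyano group, whose carbon is C7, and C2 also carries the formyl group, whose carbon is C6. As drawn, the cyano group and the formyl group stand on the same side of the double bond, and the two amino groups stand on the other side. All the species are neutral as drawn, and no atom carries a formal charge.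

At the saddle point, the reacting atoms C1, C2, C6 and C7 form a ring of four atoms.

One molecule gives two. In `N[C:1]#[C:2]N`, C1 and C2 are joined by the new triple bond, and each bears one amino group. In `N#[C:7][CH:6]=O`, the new C6-C7 bond joins the cyano carbon to C6, which bears one hydrogen and a double bond to oxygen.

Geometries from B3LYP-D3(BJ)/def2-SVP; on them electronic energies in the gas phase, barriers from the minimum at the reactant end of the path.

Between M06-2X/def2-TZVP and ωB97M-V/def2-TZVP this step's barrier moves by -2.9 kcal/mol: from 87.0 kcal/mol to 84.1 kcal/mol.

Among the 64 steps of its class computed alike the median move is -0.1 kcal/mol; between -2.3 kcal/mol and +1.7 kcal/mol lie eight of ten: this step lies under the lower end of that span.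

Between M06-2X/def2-TZVP and ωB97M-V/def2-TZVP the class's median move is small, -0.1 kcal/mol: on a next step of this class computed alike it is the allowance that counts: 2.2 kcal/mol around the barrier at M06-2X/def2-TZVP with the median added, as in eight of ten or more of these steps.

For this step the sum is 86.9 kcal/mol and the barrier at ωB97M-V/def2-TZVP 84.1 kcal/mol: 2.8 kcal/mol apart, outside the allowance; taken as it is, the barrier at M06-2X/def2-TZVP misses that at ωB97M-V/def2-TZVP by 2.9 kcal/mol; this step is itself among the 64 steps counted.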